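Question: how high is the barrier for the rearrangement of `C/C=C/COc1ccc(F)cc1` to `C=C[C@@H](C)[C@@H]1C=C(F)C=CC1=O`, how long are the two changing bonds at the saddle point, and where on the path does that saddle point lie?

The forecaster could see the two drawn structures, the list of bonds that change, and the chair shape of the six-membered ring at the transition state. It could see no energy, no length and no bond order. With labels the step reads `C/[CH:12]=[CH:8]/[CH2:6][O:7][c:2]1[cH:11][cH:3][c:9](F)[cH:4][cH:5]1>>C[C@H:12]([CH:8]=[CH2:6])[C@H:11]1[C:2](=[O:7])[CH:5]=[CH:4][C:9](F)=[CH:3]1`. The drawn structures show that O7-C6 breaks and that C11-C12 forms at the ring carbon next to C2. C12 carries a methyl group, and the fluorine stands on C9, outside the ring of reacting atoms.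

The forecaster reasoned that the benzene ring gives up its cyclic conjugation in the dienone, so that the barrier should exceed that of a purely aliphatic shift of this kind. It thought that the methyl group on C12 would push the geometry toward a more dissociative one with a longer forming bond, while the barrier should stay near the usual value for such ethers. The fluorine was expected to matter little for the barrier, since the forecaster judged it remote from C11 and O7. For the geometry the forecaster pictured a stretched carbon-oxygen bond, and it expected the forming carbon-carbon bond to be the longer of the two. The forecaster assumed that breaking and making would each be about equally advanced and that the step would be only mildly uphill, so it expected a central transition state.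

Now the geometry of the optimised saddle point. It has a C11-C12 distance of 2.22 Å at the transition state. On this length, the forecast of 2.30 Å for C11-C12 was 0.08 Å too long, which counts as a hit. The ether bond starts with an O7-C6 distance of 1.42 Å at the reactant end of the path, and the saddle point shows an O7-C6 distance of 2.22 Å at the transition state. The forecast of 1.95 Å for O7-C6 was 0.27 Å too short.

How far have the two bonds come? A convention is needed here: by bond order is meant the Wiberg bond order in the IAO basis, by charge the IAO charge, at B3LYP-D3(BJ)/def2-SVP. The computed structure has C11-C12 with a bond order of 0.36 at the transition state and O7-C6 with a bond order of 0.24. In terms of progress, C11-C12 has made 39% of its change in bond order, and O7-C6 has made 75% of its change in bond order. Breaking thus runs ahead of making, contrary to the forecaster's guess that the two would be about equally advanced. On average the two forming and breaking bonds stand at 57% of their change in bond order. As to the place of the saddle point on the path, the blind forecast that the transition state would be central holds: the transition state is central.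

What remains is the height. For what follows, energies are given in electronic energy at ωB97M-V/def2-TZVP//B3LYP-D3(BJ)/def2-SVP in the gas phase, unless something else is named, and a barrier is counted from the minimum at the reactant end of the path. The calculation finds a 13.1 kcal/mol reaction energy in electronic energy between the minima at the two ends of the path at ωB97M-V/def2-TZVP//B3LYP-D3(BJ)/def2-SVP in the gas phase. The geometry's own method yields a barrier in electronic energy above the minimum at the reactant end of the path at B3LYP-D3(BJ)/def2-SVP in the gas phase that comes to 33.8 kcal/mol. The climb from the ether comes out as a barrier in electronic energy above the minimum at the reactant end of the path at ωB97M-V/def2-TZVP//B3LYP-D3(BJ)/def2-SVP in the gas phase that comes to 40.0 kcal/mol. Regarding that height, the blind forecast of 33.0 kcal/mol for the barrier in electronic energy above the minimum at the reactant end of the path at ωB97M-V/def2-TZVP//B3LYP-D3(BJ)/def2-SVP in the gas phase was 7.0 kcal/mol too low.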